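`CC(C)[C:8]#[N+:2][O-:9].CS[C:4](C)=[CH2:3]>>CS[C@@:4]1(C)[C:8](C(C)C)=[N:2][O:9][CH2:3]1`

`CC(C)[C:8]#[N+:2][O-:9].C[C:4](F)=[CH2:3]>>CC(C)[C:8]1=[N:2][O:9][CH2:3][C@:4]1(C)F`

As drawn, from left to right, either reaction is a 1,3-dipolar cycloaddition of a nitrile oxide to an alkene.

The methylthio member and the fluoro member start from the same dipole, isopropyl nitrile oxide, in which C8 carries the isopropyl group and is triply bonded to N2, while N2 bears a formal positive charge and O9, bonded to N2, a formal negative charge. The two alkene partners share one frame: C3 is a methylene end, double-bonded to C4, and C4 carries a methyl group. In each reaction two bonds form, C8-C4 and O9-C3, and no bond breaks as drawn. In the same step, C4-C3 drops to a single bond and C8-N2 drops to a double bond. The one group that is changed sits on C4: the methylthio member has a sulfur atom bonded to C4, with a methyl group on that sulfur, and the fluoro member has a fluorine atom bonded to C4. The changed group therefore stands directly on an atom that gains a bond. Each product is an isoxazoline, a five-membered ring of C8, N2, O9, C3 and C4. In it C8 keeps the isopropyl group, and C4 is bonded to C3, C8, the methyl group and the changed group.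

Each structure is optimised at B3LYP-D3(BJ)/def2-SVP, and the harmonic frequencies are computed on it at the same level; for either member a barrier is the height above the separated molecules; two barriers that lie 1.0 kcal/mol or less apart count as too close to call; every barrier below is computed at B3LYP-D3(BJ)/def2-SVP in the gas phase; a free energy here means 298.15 K and an ideal gas at 1 atm for every molecule; the free energy, unlike the electronic energy, counts that two separate molecules give up free motion to reach one saddle point. In electronic energy, the methylthio member has a barrier of 11.9 kcal/mol and the fluoro member one of 14.2 kcal/mol; the gap is 2.3 kcal/mol, and the lower barrier is the methylthio member's. The methylthio member comes to a barrier of 25.8 kcal/mol in free energy, the fluoro member to one of 27.8 kcal/mol; the methylthio member's is the lower by 2.0 kcal/mol. Between electronic energy and free energy the two barriers move by +13.9 kcal/mol (the methylthio member) and +13.6 kcal/mol (the fluoro member): the gap (the fluoro member's barrier less the methylthio member's) goes from +2.3 kcal/mol to +2.0 kcal/mol and so moves by 0.3 kcal/mol. Over 781 counted pairs, made of 884 reactions of this class, the same change of the kind of energy moves a barrier by 13.0 kcal/mol in the median and a pair's gap by 0.4 kcal/mol, sizes without sign; eight of ten gaps move by 0.8 kcal/mol or less; among the 445 pairs with a called gap in electronic energy the order is the same in free energy for 367, the other way round for none and too close to call for 78; this pair is one of those counted. As for a further pair of this class, the gap in electronic energy stands for the gap in free energy, give or take 0.8 kcal/mol in eight cases of ten; against a gap's 0.4 kcal/mol, a barrier's own median move is 13.0 kcal/mol: twice as much or more; these numbers are on the change of the kind of energy alone, not on how true the harmonic treatment is. The gap of this pair moves by 0.3 kcal/mol, which lies within the 0.8 kcal/mol that covers eight cases of ten; the methylthio member has the lower barrier in electronic energy and in free energy alike: the order holds.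

How often such an estimate holds was counted on some computed cases of the class; for further cases it may hold less often.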